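In `N[CH:1](N)[NH2:7].N=C=[C:6]=[NH:9]>>N[C:1](N)=[NH:7].N=C=[CH:6][NH2:9]`, two bonds have to be made, C6-H1 and N9-H7, and two broken, C1-H1 and N7-H7. Sorted by what happens to the bonds, this step stands with steps that start from two molecules, from a public data set, recomputed alike, in which likewise a carbon-hydrogen bond forms, a hydrogen-nitrogen bond forms, a carbon-hydrogen bond breaks, a hydrogen-nitrogen bond breaks, a carbon-nitrogen single bond becomes a double bond and a carbon-nitrogen double bond becomes a single bond. Membership goes by the changing bonds and by which of them share an atom, not by what else the molecules bear; the largest member has 9 non-hydrogen atoms. One molecule is triaminomethane, whose central carbon C1 carries H1, the amino nitrogen N7 and two further amino groups; N7 bears H7 and one other hydrogen. The other molecule is an open chain of four non-hydrogen atoms, two carbons between two imino nitrogens, joined by three consecutive double bonds. Its carbon C6 is doubly bonded to N9 and to the second carbon of the chain, and it carries no hydrogen; N9 bears one hydrogen. H1 passes from C1 to C6, and H7 passes from N7 to N9. At the saddle point the reacting atoms form a ring of six atoms: C1, H1, C6, N9, H7 and N7. C1-N7 rises to a double bond, giving guanidine. C6-N9 drops to a single bond, giving a ketenimine in which C6 bears the former H1 and N9 is an amino nitrogen holding the former H7. Electronic energies in the gas phase, barriers from the separated molecules; both levels on geometries from B3LYP-D3(BJ)/def2-SVP. This step's barrier is 14.4 kcal/mol at B3LYP-D3(BJ)/def2-SVP and 24.5 kcal/mol at ωB97M-V/def2-TZVP: it moves by +10.1 kcal/mol. The 33 steps of its class computed alike show +10.6 kcal/mol in the median for that change, eight of ten between +10.0 kcal/mol and +12.0 kcal/mol: this step lies inside that span. What to allow for on a next step of this class computed alike: 1.4 kcal/mol around the barrier at B3LYP-D3(BJ)/def2-SVP with the class's median added, as in eight of ten or more of these steps. Taken as it is, this step's barrier at B3LYP-D3(BJ)/def2-SVP misses the one at ωB97M-V/def2-TZVP by 10.1 kcal/mol; adding the median gives 25.0 kcal/mol and leaves 0.5 kcal/mol: within the allowance. This step belongs to the 33 steps counted.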